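`C[C@@H:3]1[S:5][CH:1]=[C:7]1[N+](=O)[O-]>>C/[CH:3]=[C:7](\[N+](=O)[O-])[CH:1]=[S:5]`

`C[C@H:3]1[S:5][CH:1]=[C:7]1c1ccco1>>C/[CH:3]=[C:7](\c1ccco1)[CH:1]=[S:5]`

Taken from left to right as drawn, each of the two reactions is a four-electron ring opening of a 2H-thiete.

Same in both: the left-hand side is a four-membered ring of one sulfur and three carbons, and the right-hand side is an open chain with no ring in its backbone. Going around the ring on the left, the atoms run C3, S5, C1, C7, and back to C3. C1 and C7 share the ring's double bond. C3 carries a methyl group and a hydrogen, and C1 carries a hydrogen. On the right, S5 is the end atom of the chain. S5-C3 breaks, and with it the ring is gone. No pair of atoms is joined on the right that was not joined on the left. S5-C1 rises to a double bond, C7-C3 rises to a double bond, and C1-C7 drops to a single bond.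

The one group that is changed stands on C7: the nitro member has a nitro group there, bound through its nitrogen, and the 2-furyl member has a 2-furyl group, bound through a ring carbon. The 2-furyl group is a five-membered ring containing one oxygen. On each side of each reaction the group sits directly on C7, an atom whose bonds change, and C1 and C3 are the atoms next to it.

Only the level changes; the reaction energies stay electronic and in the gas phase; the four numbers rest on the structures optimised at B3LYP-D3(BJ)/def2-SVP; which member has the lower, that is the more negative, reaction energy is said only for differences above 1.0 kcal/mol; both reaction energies are defined alike: the difference between the reactant and the product, each at its lowest located minimum, with the left-hand side subtracted.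

At B3LYP-D3(BJ)/def2-SVP the nitro member shows a reaction energy of -3.4 kcal/mol, the 2-furyl member one of -4.2 kcal/mol; neither is named as the lower, since 0.8 kcal/mol is too close to call.

The nitro member has a reaction energy of -1.1 kcal/mol at B3LYP-D3(BJ)/def2-TZVP, the 2-furyl member one of -2.9 kcal/mol; the difference comes to 1.8 kcal/mol, and the lower value belongs to the 2-furyl member.

Subtracting the nitro member's reaction energy from the 2-furyl member's gives the energy of a formal exchange: the 2-furyl member's reaction forwards, the nitro member's backwards.

On going from B3LYP-D3(BJ)/def2-SVP to B3LYP-D3(BJ)/def2-TZVP the reaction energy of the nitro member shifts by +2.3 kcal/mol, the one of the 2-furyl member by +1.3 kcal/mol; the difference was -0.8 kcal/mol and becomes -1.8 kcal/mol: a change of 1.0 kcal/mol.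

Within the class (54 counted pairs from 45 reactions), signs aside, the median is 0.4 kcal/mol for a reaction energy's shift and 0.5 kcal/mol for a difference's change, and 1.2 kcal/mol bounds the change in eight pairs out of ten; a lower member is named at B3LYP-D3(BJ)/def2-SVP in 40 pairs; at B3LYP-D3(BJ)/def2-TZVP that member stays lower in 38, gives way in none, and the call is too close in 2; this pair is one of the pairs counted for the class.

On a further pair from this class, no correction is applied: the difference at B3LYP-D3(BJ)/def2-SVP is taken over at B3LYP-D3(BJ)/def2-TZVP, and eight times out of ten that misses by 1.2 kcal/mol or less; the lower member stays the lower in 38 of 40 pairs that can be ranked; for a single reaction energy the median shift, 0.4 kcal/mol, is not above the 0.5 kcal/mol by which a difference changes; whether either level is right in itself, these counts do not say.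

In this pair the difference changes by 1.0 kcal/mol, within the rule's 1.2 kcal/mol; no ranking can be given at B3LYP-D3(BJ)/def2-SVP; at B3LYP-D3(BJ)/def2-TZVP the 2-furyl member is the lower.

How often such an estimate holds was counted on some computed cases of the class; for further cases it may hold less often.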